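`C[C:7](=[O:2])[CH:5]=[C:4]=[O:10].CCC[CH:9]=[O:3]>>CCC[C@H:9]1[O:2][C:7](C)=[CH:5][C:4](=[O:10])[O:3]1`

`C[C:7](=[O:2])[CH:5]=[C:4]=[O:10].N#Cc1cccc([CH:9]=[O:3])c1>>C[C:7]1=[CH:5][C:4](=[O:10])[O:3][C@H:9](c2cccc(C#N)c2)[O:2]1`

The two reactions shown share their class: either one, taken from left to right as drawn, is a [4+2] cycloaddition of an alpha-oxoketene with a carbonyl compound to a 1,3-dioxin-4-one.

The propyl member and the 3-cyanophenyl member share the same alpha-oxoketene on the left-hand side, with its chain of O2, C7, C5, C4 and O10. Beside it stands an aldehyde in each case, with C9 double-bonded to O3. The right-hand side of each reaction is a single molecule, built around a six-membered ring of C9, O2, C7, C5, C4 and O3.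

Two bonds are new on the right: O2-C9 and C4-O3 close the ring. Three double bonds of the left-hand side are gone. O2-C7 drops to a single bond, C5-C4 drops to a single bond, and C9-O3 drops to a single bond. C7-C5 rises to a double bond.

The one group that is changed hangs on C9. The propyl member carries a propyl chain there. The 3-cyanophenyl member carries a benzene ring, bonded to C9 through one ring carbon, with a cyano group meta to that carbon. On the left-hand side C9 is the aldehyde carbon, and on the right-hand side it is the ring carbon between O2 and O3. On both sides the changed group stands directly on C9, an atom whose bonds change, and the cyano group lies further off, out on the benzene ring.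

The structures of reactants and products were optimised once, at B3LYP-D3(BJ)/def2-SVP, and both levels use them; for both members the reaction energy is taken between the separate, relaxed molecules of the two sides, right-hand side less left-hand side; lower means more negative or less positive, and a lower member is named only where the two differ by more than 1.0 kcal/mol; what is compared throughout is the electronic reaction energy in the gas phase.

For the reaction energy at M06-2X/def2-TZVP the calculation returns -33.7 kcal/mol for the propyl member and -30.4 kcal/mol for the 3-cyanophenyl member, so that the propyl member lies 3.3 kcal/mol lower.

The propyl member has a reaction energy of -31.9 kcal/mol at ωB97M-V/def2-TZVP, the 3-cyanophenyl member one of -28.7 kcal/mol; the two differ by 3.2 kcal/mol, with the propyl member the lower.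

On paper, the 3-cyanophenyl member's reaction forwards and the propyl member's backwards add up to an exchange, whose energy is the 3-cyanophenyl member's reaction energy less the propyl member's.

On going from M06-2X/def2-TZVP to ωB97M-V/def2-TZVP the reaction energy of the propyl member shifts by +1.8 kcal/mol, the one of the 3-cyanophenyl member by +1.7 kcal/mol; the difference between the two changes by 0.1 kcal/mol, from +3.3 kcal/mol to +3.2 kcal/mol.

From 468 reactions of this class 824 pairs were formed and counted: 0.3 kcal/mol is the median size of a difference's change, 1.9 kcal/mol that of a reaction energy's shift; in eight pairs out of ten the change is 0.5 kcal/mol or less; for the 567 pairs that can be ranked at M06-2X/def2-TZVP, the ranking at ωB97M-V/def2-TZVP is the same in 527, reversed in none and too close to call in 40; that count includes this pair.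

If the pair is a new one of this class, estimate the difference at ωB97M-V/def2-TZVP by the one at M06-2X/def2-TZVP; eight times out of ten the two lie within 0.5 kcal/mol; in 527 of the 567 ranked pairs the lower member stays the same; the 0.3 kcal/mol of a difference compares with 1.9 kcal/mol for a reaction energy on its own: at least double; agreement between the two settings is counted; the accuracy of either level is a separate matter.

For this pair the rule is off by 0.1 kcal/mol, a miss within the 0.5 kcal/mol that covers eight pairs in ten; at M06-2X/def2-TZVP as at ωB97M-V/def2-TZVP, the lower reaction energy belongs to the propyl member.

How often such an estimate holds was counted on some computed cases of the class; for further cases it may hold less often.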